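Two bonds have to be made, and the labels in `c1csc([C:6]#[N+:3][O-:5])c1.CS/[CH:2]=[CH:7]/C>>CS[C@H:2]1[C:6](c2cccs2)=[N:3][O:5][C@@H:7]1C` name them: C6-C2 forms and O5-C7 forms. Nothing is drawn as broken outright. C2-C7 drops to a single bond, and C6-N3 is drawn triple on the left and double on the right. The product holds a ring of five atoms: C2, C6, N3, O5 and C7. The thiophene ring stays on C6, the methylthio group stands on C2 and the methyl group on C7. The step drawn here, read from left to right, is a 1,3-dipolar cycloaddition of a nitrile oxide to an alkene.

There is one saddle point here, yet three things have to be known before a number for its barrier means anything. From which starting point is the climb counted? Which level of theory carries the energy? What becomes of the number once a continuum surrounds the molecules?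

The convention has to be fixed ahead of any value: unless something else is named, barriers are counted from the separated molecules and given in electronic energy, in the gas phase, at ωB97M-V/def2-TZVP//B3LYP-D3(BJ)/def2-SVP. The calculation finds a 14.2 kcal/mol barrier above the separated molecules, in electronic energy at ωB97M-V/def2-TZVP//B3LYP-D3(BJ)/def2-SVP in the gas phase.

Yet the separated molecules are one starting point of two. The partners also form a complex, and the minimum at the reactant end of the path is a starting point of its own. Taken from there, the same saddle point has a 20.7 kcal/mol barrier above the complex of the two partners, in electronic energy at ωB97M-V/def2-TZVP//B3LYP-D3(BJ)/def2-SVP in the gas phase. How far apart do the two starting points lie at the level of the geometries? Counted from the complex of the two partners the barrier in electronic energy at B3LYP-D3(BJ)/def2-SVP in the gas phase is 9.1 kcal/mol higher than counted from the separated molecules. The depth of the complex is no sharp number here: in a double-zeta basis close partners borrow each other's basis functions, and that lowers both the complex and the transition state by a few kcal/mol against the separated molecules.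

A sceptic next holds the geometries still and changes the method alone. Does the number stay put? In that comparison, the barrier in electronic energy above the separated molecules in the gas phase, always with the saddle point and the minima on both sides as optimised at B3LYP-D3(BJ)/def2-SVP, comes to 9.4 kcal/mol at B3LYP-D3(BJ)/def2-SVP, 7.7 kcal/mol at B3LYP-D3(BJ)/6-31G(d), 12.5 kcal/mol at B3LYP-D3(BJ)/def2-TZVP, 14.7 kcal/mol at ωB97X-D/6-311+G(d,p) and 14.2 kcal/mol at ωB97M-V/def2-TZVP. Each value still has to be read against the level of the geometries. Set against B3LYP-D3(BJ)/def2-SVP, B3LYP-D3(BJ)/6-31G(d)//B3LYP-D3(BJ)/def2-SVP lowers the barrier, counted from the separated molecules, by 1.7 kcal/mol; both barriers are in electronic energy in the gas phase. The sign changes with the next one: set against B3LYP-D3(BJ)/def2-SVP, B3LYP-D3(BJ)/def2-TZVP//B3LYP-D3(BJ)/def2-SVP raises the barrier, counted from the separated molecules, by 3.1 kcal/mol; both barriers are in electronic energy in the gas phase. The third shift has the sign of the second: set against B3LYP-D3(BJ)/def2-SVP, ωB97X-D/6-311+G(d,p)//B3LYP-D3(BJ)/def2-SVP raises the barrier, counted from the separated molecules, by 5.3 kcal/mol; both barriers are in electronic energy in the gas phase.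

The third question is still open. At B3LYP-D3(BJ)/def2-SVP, in electronic energy, a conductor-like polarizable continuum model of acetonitrile in place of the gas phase raises the barrier, counted from the separated molecules, by 2.0 kcal/mol, and at B3LYP-D3(BJ)/def2-SVP, in electronic energy, the SMD (solvation model based on density) continuum model of acetonitrile in place of the gas phase raises the barrier, counted from the separated molecules, by 2.2 kcal/mol. At B3LYP-D3(BJ)/def2-SVP, in electronic energy, a conductor-like polarizable continuum model of toluene in place of the gas phase raises the barrier, counted from the separated molecules, by 1.1 kcal/mol, and at B3LYP-D3(BJ)/def2-SVP, in electronic energy, the SMD (solvation model based on density) continuum model of toluene in place of the gas phase raises the barrier, counted from the separated molecules, by 2.0 kcal/mol.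

One question remains: where does the step lead? The path ends in the ring of five atoms. The step has a reaction energy that comes to -36.2 kcal/mol between the minima at the two ends of the path, in electronic energy at B3LYP-D3(BJ)/def2-SVP in the gas phase. The path has a reaction energy that comes to -45.6 kcal/mol between the minima at the two ends of the path, in electronic energy at ωB97M-V/def2-TZVP//B3LYP-D3(BJ)/def2-SVP in the gas phase.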